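The forecaster thought at once of a cycloaddition that closes two carbon-carbon bonds in a single event. The structures allow that reading to be checked atom by atom. Partner A is `Cl[C:3]1=[CH:9][CH:4]=[CH:2]C1`, which bears C2, C3, C4 and C9, and partner B is `CO/[CH:1]=[CH:7]/C=O`, which bears C1 and C7. In partner A the chlorine sits on C3, one end of the four-carbon chain C3, C9, C4, C2 inside a five-membered ring. In partner B the methoxy group sits on C1 and the aldehyde group on C7. In the product `CO[C@@H:1]1[C@@H:7](C=O)[C@H:2]2[CH:4]=[CH:9][C@:3]1(Cl)C2` the bonds C3-C1 and C2-C7 are new bonds. C9-C4 rises to a double bond. C3-C9, C4-C2 and C1-C7 each drop to a single bond. The reacting atoms form a ring of six atoms at the saddle point, and the approach treated is endo, with partner B s-cis.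

The forecaster reasoned that the methoxy group feeds electron density into the same double bond from which the aldehyde group draws it. Such an alkene should react with more reluctance than a plain enal. The forecaster judged the chlorine to be a weak deactivator of its ring by induction. On both counts the barrier was expected to lie above that of an unsubstituted pairing of this kind.

For the geometry the forecaster mistakenly argued that C7 should be the more electrophilic carbon of the alkene, since the methoxy group was thought to shield C1; in fact the more electrophilic carbon is C1, β to the aldehyde group. On the forecaster's premise the bond C2-C7, which starts from an unsubstituted ring carbon, should be the shorter of the two at the saddle point. The bond C3-C1 was expected to stay long, because C3 carries chlorine and would become quaternary while C1 carries the methoxy group. The forecaster concluded that a saddle point with two long bonds and a ring only slightly deformed would be early.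

The optimised saddle point is identified by a single imaginary frequency of 498i cm-1, and the path runs in one stage. At the chlorine-bearing end the optimised structure has C3-C1 at 2.09 Å at the transition state. The forecast of 2.45 Å for C3-C1 was 0.36 Å too long. At the other end of the four-carbon chain the geometry shows C2-C7 at 2.27 Å. For this second distance, the forecast of 2.15 Å for C2-C7 was 0.12 Å too short, which counts as a hit. The guess that C2-C7 would be the shorter of the two bonds, however, does not hold. Both contacts end at ordinary single-bond values, with C3-C1 at 1.57 Å at the product end of the path and C2-C7 at 1.57 Å.

How much bonding these distances carry is a matter of bond orders; the bond orders are of Wiberg's kind, in the IAO basis and the charges are IAO charges, at B3LYP-D3(BJ)/def2-SVP. The analysis assigns a C3-C1 bond order of 0.45 at the transition state and a C2-C7 bond order of 0.35. Within the carbon framework it finds a C9-C4 bond order of 1.47, next to a C3-C9 bond order of 1.33 and a C4-C2 bond order of 1.39. The alkene of partner B keeps a C1-C7 bond order of 1.29. On average the two forming bonds stand at 42% of their change in bond order. As to the place of the saddle point along the path, the blind forecast that the transition state would be early does not hold: the transition state is central.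

The orbitals of the separate molecules come next: the gap from the HOMO of partner B to the LUMO of partner A at B3LYP-D3(BJ)/def2-SVP, 5.8 eV, is larger than the gap from the HOMO of partner A to the LUMO of partner B at B3LYP-D3(BJ)/def2-SVP, 4.6 eV. In the charge count, partner A has given up 0.08 e of charge at the transition state.

The height of the saddle point remains. Regarding the convention, barriers are counted from the separated molecules; unless something else is named they are given in electronic energy, in the gas phase, at ωB97M-V/def2-TZVP//B3LYP-D3(BJ)/def2-SVP. A split of the energy at the geometry level is available: the 22.4 kcal/mol of electronic energy to distort partner A, the 17.2 kcal/mol of electronic energy to distort partner B and the electronic interaction energy of -25.4 kcal/mol between them add up to the barrier of 14.2 kcal/mol in electronic energy above the separated molecules at B3LYP-D3(BJ)/def2-SVP in the gas phase. The whole reaction has a reaction energy in electronic energy between the separate, relaxed molecules of the two sides at ωB97M-V/def2-TZVP//B3LYP-D3(BJ)/def2-SVP in the gas phase that comes to -22.3 kcal/mol. With the refined energies the climb comes out as a 20.2 kcal/mol barrier in electronic energy above the separated molecules at ωB97M-V/def2-TZVP//B3LYP-D3(BJ)/def2-SVP in the gas phase. The blind forecast of 21.0 kcal/mol for the barrier in electronic energy above the separated molecules at ωB97M-V/def2-TZVP//B3LYP-D3(BJ)/def2-SVP in the gas phase was 0.8 kcal/mol too high, which counts as a hit.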